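Here is the step as drawn, and the groups can be read straight from it: `C/[N:5]=[CH:6]/[CH-:1][N+:9]#[C:4]c1cccnc1>>C[n:5]1[cH:6][cH:1][n:9][c:4]1-c1cccnc1`. N5 carries a methyl group and is double-bonded to C6. C4 carries a pyridine ring, attached at its third position, and is triple-bonded to N9, which has the formal plus charge. C1 sits between C6 and N9, bears one hydrogen and has the formal minus charge. So the chain runs from C4 through N9, C1 and C6 to N5, and the atoms at its two ends are the ones that meet: C4-N5 forms. The product has a five-membered ring, with the methyl group and the pyridine ring on neighbouring ring atoms.

As drawn, from left to right, this step is a ring closure of a C-imidoyl nitrile ylide to an imidazole.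

How high is the climb to that one new bond? And what happens to the number when the kind of energy or the method behind it is changed?

One convention covers the figures from here on: unless the sentence names something else, read every energy as electronic energy at ωB97M-V/def2-TZVP on geometries from B3LYP-D3(BJ)/def2-SVP in the gas phase and every barrier as measured from the reactant at its lowest located minimum. For this closure the calculation gives a barrier of 3.4 kcal/mol in electronic energy above the reactant at its lowest located minimum at ωB97M-V/def2-TZVP//B3LYP-D3(BJ)/def2-SVP in the gas phase.

Now take the kinds of energy in turn, starting from that bare electronic figure. With the zero-point term included, the step shows a barrier of 3.1 kcal/mol in electronic energy with zero-point energy above the reactant at its lowest located minimum at ωB97M-V/def2-TZVP//B3LYP-D3(BJ)/def2-SVP in the gas phase. Enthalpy comes next, and there the closure has a barrier of 2.7 kcal/mol in enthalpy above the reactant at its lowest located minimum at ωB97M-V/def2-TZVP//B3LYP-D3(BJ)/def2-SVP in the gas phase. The free energy at a standard pressure brings a barrier of 4.0 kcal/mol in free energy (harmonic, 1 atm) above the reactant at its lowest located minimum at ωB97M-V/def2-TZVP//B3LYP-D3(BJ)/def2-SVP in the gas phase. Handling the low modes separately, the same saddle point has a barrier of 3.8 kcal/mol in free energy (low modes after Grimme, 1 atm) above the reactant at its lowest located minimum at ωB97M-V/def2-TZVP//B3LYP-D3(BJ)/def2-SVP in the gas phase.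

The standard state of a free energy for a dissolved species is the fixed reference concentration at which each species is counted. On that footing the harmonic treatment gives a barrier of 4.0 kcal/mol in free energy (harmonic, 1 M) above the reactant at its lowest located minimum at ωB97M-V/def2-TZVP//B3LYP-D3(BJ)/def2-SVP in the gas phase. The low-mode treatment gives a barrier of 3.8 kcal/mol in free energy (low modes after Grimme, 1 M) above the reactant at its lowest located minimum at ωB97M-V/def2-TZVP//B3LYP-D3(BJ)/def2-SVP in the gas phase.

Next, keep the structures and change the method used for the energy. Here one set of structures, the saddle point and the minima on both sides as optimised at B3LYP-D3(BJ)/def2-SVP, gives a barrier in electronic energy above the reactant at its lowest located minimum in the gas phase of 1.2 kcal/mol at B3LYP-D3(BJ)/def2-SVP, 4.1 kcal/mol at B3LYP/6-31G(d), 2.9 kcal/mol at M06-2X/6-31G(d) and 3.4 kcal/mol at ωB97M-V/def2-TZVP. Measured against the method that produced the geometries, going from B3LYP-D3(BJ)/def2-SVP to B3LYP/6-31G(d)//B3LYP-D3(BJ)/def2-SVP, in electronic energy in the gas phase, raises the barrier, counted from the reactant at its lowest located minimum, by 2.9 kcal/mol. The second comparison runs the same way: going from B3LYP-D3(BJ)/def2-SVP to M06-2X/6-31G(d)//B3LYP-D3(BJ)/def2-SVP, in electronic energy in the gas phase, raises the barrier, counted from the reactant at its lowest located minimum, by 1.7 kcal/mol.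

That leaves the imidazole at the end of the path. The step has a -58.8 kcal/mol reaction energy in electronic energy between the minima at the two ends of the path at B3LYP-D3(BJ)/def2-SVP in the gas phase. The calculation also gives a -68.0 kcal/mol reaction energy in electronic energy between the minima at the two ends of the path at ωB97M-V/def2-TZVP//B3LYP-D3(BJ)/def2-SVP in the gas phase.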